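Start from what is drawn. The reactants are `C[CH:8]=[O:9]` and `C[CH:1](C)[CH2:7][OH:5]`. In the aldehyde, C8 carries one methyl group, one hydrogen and the double bond to O9. In the alcohol, C1 carries two methyl groups and one hydrogen and is bonded to the methylene carbon C7, which bears the hydroxyl group made of O5 and H5. The products are `CC(C)C(C)O` and `C=O`.

Bookkeeping for the whole step: `C[CH:8]=[O:9].C[CH:1](C)[CH2:7][OH:5]>>C[CH:8]([OH:9])[CH:1](C)C.[O:5]=[CH2:7]`. C1-C8 forms and H5-O9 forms. C1-C7 breaks and O5-H5 breaks. C7-O5 rises to a double bond, and C8-O9 drops to a single bond. The reacting atoms C1, C7, O5, H5, O9 and C8 close a ring of six atoms at the transition state.

What would one guess without numbers? The forecaster reasoned that a saturated carbon has only one directional orbital with which to bridge C7 and C8, and it reasoned that this would force long, weak partial bonds at a large energy cost. It thought that nothing in the two molecules would reduce that cost, so it expected a high barrier. The forecaster expected C1-C7 to be strongly stretched at the saddle point. The forecaster judged the hydrogen transfer to be the easy part, and it expected H5 to sit close to O9. It therefore expected H5-O9 to be further along than C1-C7 at the saddle point.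

The saddle point and the energies are the RGD1 data set's: electronic energies at B3LYP-D3/TZVP in the gas phase, each side as the set optimised it, each molecule on its own. The set assigned the saddle point to this reaction with a trained classifier and reports no path followed from it at a DFT level. Bond orders (Wiberg, IAO basis) and IAO charges are ours, at B3LYP-D3(BJ)/def2-SVP on the set's geometries.

Geometry comes next in these notes. The optimised saddle point has 2.34 Å for C1-C8 and 1.18 Å for H5-O9 and 2.28 Å for C1-C7 and 1.21 Å for O5-H5 at the transition state. For the hydrogen side, the forecast of 1.20 Å for H5-O9 was 0.02 Å too long, which counts as a hit. For the breaking carbon-carbon bond, the forecast of 2.10 Å for C1-C7 was 0.18 Å too short.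

How far has each bond come? On the two bonds to be compared: H5-O9 has made 51% of its change in bond order, and C1-C7 has made 58% of its change in bond order. The blind forecast that H5-O9 would be further along than C1-C7 at the transition state has the numbers leaning against it: they put C1-C7 ahead, though not by enough on every measure for a firm call. For the other two bonds, C1-C8 has made 38% of its change in bond order at the transition state, and O5-H5 has made 52% of its change in bond order. Over the whole set, the four forming and breaking bonds have made 50% of their change in bond order on average. On where this picture sits between the two sides, the saddle point is central.

Now the energies. The calculation finds a barrier above the separate reactants that comes to 69.3 kcal/mol. As to that height, the blind forecast of 44.0 kcal/mol for the barrier was 25.3 kcal/mol too low. Comparing the two sides leaves a 6.8 kcal/mol reaction energy. The back reaction faces a reverse barrier of 62.5 kcal/mol above the separate products.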